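`CC[S-:6].CC[CH:5](CC)[Br:7]`

Look at the two structures the way the forecaster did. The forecaster pictured a sulfur anion coming at a carbon that carries bromine, hydrogen and two ethyl groups. You can read the bookkeeping straight off the drawing: S6-C5 forms, C5-Br7 breaks, and bromide leaves with the negative charge.

How high would the climb be? The forecaster reasoned that the two ethyl groups beside the reacting carbon would get in the way of the incoming sulfur. It thought that sulfur is slender and that the ethyl groups could rotate aside, so the penalty was expected to stay moderate. The forecaster argued that the polar medium would stabilise the localised charge of the free anion more than the spread-out charge at the saddle point, and that this should push the barrier upward.

And the geometry? The forecaster expected the bond to bromine to be stretched at the saddle point. It reasoned that the large, diffuse orbital on sulfur would engage from a distance, so the new bond should still be long there. The forecaster judged making and breaking to be about equally advanced, so it expected a central transition state.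

Now to what the calculation holds. You need names for the two molecules: partner A is `CC[S-:6]`, which bears S6, and partner B is `CC[CH:5]([Br:7])CC`, which bears C5 and Br7. Start with the bond that is made. The optimised saddle point has S6-C5 measuring 2.93 Å at the transition state, against S6-C5 measuring 1.86 Å at the product end of the path. The blind forecast of 2.50 Å for S6-C5 at the transition state is 0.43 Å shorter than the calculated value. What of the bond to the leaving group? The same structure shows C5-Br7 measuring 2.52 Å, and you can set that beside C5-Br7 measuring 2.03 Å at the reactant end of the path. For this length, the blind forecast of 2.50 Å for C5-Br7 at the transition state is 0.02 Å shorter than the calculated value and counts as a hit.

Lengths are one gauge of the saddle point; bond orders are another. A word on terms: by bond order is meant the Wiberg bond order in the IAO basis, by charge the IAO charge, at B3LYP-D3(BJ)/ma-def2-SVP (with p functions on hydrogen). In the computed structure you find a bond order of 0.24 for S6-C5 at the transition state and a bond order of 0.46 for C5-Br7. These bond orders put breaking ahead of making, whereas the forecaster had judged the two about equally advanced. Counted as progress, the two forming and breaking bonds have made 36% of their change in bond order on average. On where the saddle point lies along the path, the blind forecast that the transition state would be central does not hold: the transition state is early.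

Where does the cost come from? A convention has to be fixed before any energy is named: energies are given in electronic energy at ωB97X-D/def2-TZVP//B3LYP-D3(BJ)/ma-def2-SVP (with p functions on hydrogen) in a conductor-like polarizable continuum model of acetonitrile, unless something else is named, and a barrier is counted from the separated molecules; the geometries were optimised in that medium too. Splitting the climb into its parts, the 0.0 kcal/mol of electronic energy to distort partner A, the 13.3 kcal/mol of electronic energy to distort partner B and the electronic interaction energy of -6.7 kcal/mol between them add up to the barrier of 6.6 kcal/mol in electronic energy above the separated molecules at B3LYP-D3(BJ)/ma-def2-SVP (with p functions on hydrogen) in a conductor-like polarizable continuum model of acetonitrile. That split belongs to the level of the geometries. How high is the barrier at the level the text uses for its energies? The calculation gives a barrier in electronic energy above the separated molecules at ωB97X-D/def2-TZVP//B3LYP-D3(BJ)/ma-def2-SVP (with p functions on hydrogen) in a conductor-like polarizable continuum model of acetonitrile that comes to 11.2 kcal/mol. Set against that number, the blind forecast of 20.0 kcal/mol for the barrier in electronic energy above the separated molecules at ωB97X-D/def2-TZVP//B3LYP-D3(BJ)/ma-def2-SVP (with p functions on hydrogen) in a conductor-like polarizable continuum model of acetonitrile lies 8.8 kcal/mol over the calculated value.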